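Student: When someone quotes the barrier for this cycloaddition, which number do they mean?

Start with the structures, `CC[C:7]#[N+:4][N-:1]C` and `C1[CH:3]=[CH:9]1`. C7 carries an ethyl group and N1 a methyl group, with N4 between them. C3 and C9 are the two doubly bonded carbons of a three-membered ring, and each bears one hydrogen. C7-C3 forms and N1-C9 forms, so a five-membered ring closes onto the three-membered one, giving `CCC1=NN(C)[C@H]2C[C@@H]12`.

The forecaster reasoned that the ethyl and methyl groups would do little electronically and would not get in the way. It reasoned that the bent double bond of the small ring should need little effort to pyramidalise, so the climb was expected to lie below that for an ordinary alkene. For the energy of reaction the forecaster argued that two new sigma bonds would replace pi bonding, and that opening the ring's double bond should add further driving force.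

Now we need an energy, and with it a convention: the level is ωB97M-V/def2-TZVP//B3LYP-D3(BJ)/def2-SVP in the gas phase and the energies are given in electronic energy, unless something else is named; a barrier is counted from the separated molecules. For this saddle point the calculation finds a barrier of 1.1 kcal/mol in electronic energy above the separated molecules at ωB97M-V/def2-TZVP//B3LYP-D3(BJ)/def2-SVP in the gas phase. Concerning that climb, the blind forecast of 6.0 kcal/mol for the barrier in electronic energy above the separated molecules at ωB97M-V/def2-TZVP//B3LYP-D3(BJ)/def2-SVP in the gas phase lies 4.9 kcal/mol over the calculated value. The product side comes with a reaction energy in electronic energy between the separate, relaxed molecules of the two sides at ωB97M-V/def2-TZVP//B3LYP-D3(BJ)/def2-SVP in the gas phase that comes to -96.6 kcal/mol. The blind forecast of -72.0 kcal/mol for the reaction energy in electronic energy between the separate, relaxed molecules of the two sides at ωB97M-V/def2-TZVP//B3LYP-D3(BJ)/def2-SVP in the gas phase lies 24.6 kcal/mol over the calculated value.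

The starting point of the count is one thing that can be moved. The two partners form a complex on the way in, and the same saddle point then has a barrier of 4.5 kcal/mol in electronic energy above the complex of the two partners at ωB97M-V/def2-TZVP//B3LYP-D3(BJ)/def2-SVP in the gas phase. At the level of the geometries, counted from the complex of the two partners the barrier in electronic energy at B3LYP-D3(BJ)/def2-SVP in the gas phase is 4.7 kcal/mol higher than counted from the separated molecules. One caution: in a basis of this size each partner borrows the other's basis functions once the two are close, which lowers the complex and the transition state by a few kcal/mol against the separated molecules (basis-set superposition).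

The other thing that can be moved is the level: with the saddle point and the minima on both sides kept as optimised at B3LYP-D3(BJ)/def2-SVP, the barrier in electronic energy above the separated molecules in the gas phase comes to -1.8 kcal/mol at B3LYP-D3(BJ)/def2-SVP, 3.6 kcal/mol at B3LYP/6-31G(d), 2.4 kcal/mol at ωB97X-D/def2-TZVP and 1.1 kcal/mol at ωB97M-V/def2-TZVP. Set against the geometry's own level, in electronic energy in the gas phase, the change from B3LYP-D3(BJ)/def2-SVP to B3LYP/6-31G(d)//B3LYP-D3(BJ)/def2-SVP raises the barrier, counted from the separated molecules, by 5.5 kcal/mol. Likewise, in electronic energy in the gas phase, the change from B3LYP-D3(BJ)/def2-SVP to ωB97X-D/def2-TZVP//B3LYP-D3(BJ)/def2-SVP raises the barrier, counted from the separated molecules, by 4.2 kcal/mol.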